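A benzene ring fused to a pyranone ring forms the fused ring system, and a separate morpholine ring is joined to it through a hydrazone chain. The pyranone ring carries a methyl group and a ring ketone.

`Cc1cc(=O)c2ccc(N/N=[C:5](\[N:6]3[CH2:2][CH2:4][O:1][CH2:8][CH2:3]3)[C:7](C)=O)cc2o1`

The benzene ring holds the amine end of the chain, which continues through the imine nitrogen to the imine carbon C5. This carbon is bonded to the morpholine nitrogen N6 and to the acetyl carbon C7, whose carbonyl group and methyl group complete the substituent.

Energies and structures stem from a neural network potential, OrbMol v2.

The moving part is the whole morpholine ring, whose bonds run N6-C3, C3-C8, C8-O1, O1-C4, C4-C2 and C2-N6, with O1 across the ring from N6.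

What happens here is a morpholine ring leaving its chair.

N6 is the only ring atom that bears a substituent. C5 sits on it, and beside C5 stand the acetyl group and the imine nitrogen, which leads away to the fused rings. O1 at the far end carries nothing, and the methylene carbons carry only hydrogen atoms.

The drawing leaves several matters open. What shape does the ring reach, and how deep does its pucker become? Does N6 keep its geometry or fold as the ring moves? Does the substituent on N6 stay in place, or does it turn? What does the step cost, and where does it end?

The path takes these up in order. The two minima are a chair and a twist-boat. The ring's puckering amplitude moves from 0.54 Å through 0.58 Å at the saddle point to 0.77 Å. The sum of the three bond angles at N6 moves from about 355° through 350° at the saddle point to about 345°. A turn about C5-N6 comes with the motion. The twist about C5-N6 (zero when flat) measures about 65° in the transition structure.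

The potential imitates ωB97M-V/def2-TZVPD.

Each of these geometries carries an energy along the same path.

The zero is the starting minimum, with gas-phase electronic energy.

The step crosses an 8.3 kcal/mol barrier.

The path was traced from one initial conformer.

The end lies 4.0 kcal/mol above the start. The twist-boat faces a barrier of 4.3 kcal/mol for the way back.

The opposite chair lies beyond this step and was not computed.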